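Both channels begin from the same two small molecules, `C[N:1]=[C:5]=O` and `O[CH:9]=[CH2:3]`. In the first, N1 carries a methyl group and is doubly bonded to C5, which is doubly bonded to oxygen as well. In the second, C9 bears a hydroxyl group and is doubly bonded to the methylene carbon C3. The fork lies in which atoms of the two molecules are joined.

In channel 1, `C[N:1]=[C:5]=O.O[CH:9]=[CH2:3]>>C[N:1]1[C:5](=O)[CH:9](O)[CH2:3]1`, two new bonds are drawn: C5-C9 forms and N1-C3 forms. The four reacting atoms make a ring of four, and the product `CN1CC(O)C1=O` is a four-membered ring with the hydroxyl group next to the carbonyl group. The methyl group on nitrogen is untouched.

In channel 2, `O[CH:9]=[CH2:3].O=[C:5]=[N:1][CH3:6]>>O=[C:5]1[N:1]([CH:9](O)[CH3:3])[CH2:6]1`, the methyl group takes part. C6-H6 breaks and C3-H6 forms, which puts a hydrogen of the methyl group on the methylene carbon. C9-N1 forms, and C6-C5 forms to give a three-membered ring. The reacting atoms make a ring of six at the saddle point, and the product is `CC(O)N1CC1=O`.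

The forecaster reasoned that the polarities of the two partners should be mismatched for the way channel 1 joins them. It expected an ordinary barrier for a four-centre ring closure of this kind. For channel 2 the forecaster argued that the methyl group, which it mistakenly took to be unactivated though it sits on the isocyanate nitrogen, would have to give up a hydrogen while a three-membered ring is built around a carbonyl carbon. The forecaster pictured a badly distorted arrangement with several bonds partly made at once. The forecaster expected that channel 1 would have the lower barrier, and it thought that the margin would be wide.

Before the saddle points, a word on terms: by bond order is meant the Wiberg bond order in the IAO basis, by charge the IAO charge, at B3LYP-D3(BJ)/def2-SVP on the data set's geometries. For the two new bonds of the four-membered ring the calculation gives uneven shares: C5-C9 has made 65% of its change in bond order at the transition state of channel 1, and N1-C3 has made 28% of its change in bond order. Put side by side, C5-C9 is further along than N1-C3 at the transition state of channel 1. The charges there show C5 with a charge of 0.41 e at the transition state of channel 1 and N1 with a charge of -0.39 e.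

Turning to the six-membered arrangement, the calculation finds for the hydrogen that C6-H6 has made 75% of its change in bond order at the transition state of channel 2, and C3-H6 has made 74% of its change in bond order. For the two bonds among the heavy atoms, C9-N1 has made 47% of its change in bond order, and C6-C5 has made 20% of its change in bond order. On the three-membered ring closure against the bond to nitrogen: at the transition state of channel 2, C6-C5 is less advanced than C9-N1. The carbon giving up the hydrogen and the one receiving it appear as C6 with a charge of -0.41 e at the transition state of channel 2 and C3 with a charge of -0.44 e. As to where the saddle points sit, the transition state is central in both channels.

Now the energies, with the convention stated once: what follows is electronic energy at B3LYP-D3/TZVP in the gas phase wherever nothing else is named, with each barrier counted from the separate reactants, each as the data set optimised it on its own. The energies are the RGD1 data set's own, at B3LYP-D3/TZVP; the set assigned each saddle point to its reaction with a trained classifier and reports no path followed from any of them at a DFT level; bond orders and charges are ours, at B3LYP-D3(BJ)/def2-SVP on the data set's geometries. On which barrier stands where: the blind forecast that channel 1 would have the lower barrier holds: the barrier in electronic energy at B3LYP-D3/TZVP in the gas phase (above the separate reactants, each as the data set optimised it on its own) on channel 1, 43.0 kcal/mol, is lower than that on channel 2, 58.2 kcal/mol. From the calculation, the barrier in electronic energy at B3LYP-D3/TZVP in the gas phase (above the separate reactants, each as the data set optimised it on its own) of channel 2 lies 15.2 kcal/mol above that of channel 1. On the size of that gap: the blind forecast of 30.0 kcal/mol for the gap by which channel 1 would lie below the other, both barriers taken in electronic energy at B3LYP-D3/TZVP in the gas phase (above the separate reactants, each as the data set optimised it on its own), came out 14.8 kcal/mol too large. For the two product sides the calculation finds that the reaction energy in electronic energy at B3LYP-D3/TZVP in the gas phase (between the molecules of the two sides, each as the data set optimised it on its own) on channel 2, 14.3 kcal/mol, is higher than that on channel 1, -7.1 kcal/mol. No winner is named among these channels: the data set holds further channels from this reactant that are not told here.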